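`CC(C)(C)[C:7](=[O:8])[N-:3][N+:6]#[C:5]c1ccc(Br)cc1`

Notes on one barrier, for later. C7 carries the tert-butyl group and is double-bonded to O8 and single-bonded to N3. N3 bears the formal negative charge and is joined to N6, which bears the formal positive charge. N6 is triple-bonded to C5, and C5 carries the para-bromophenyl group. The reaction as drawn: `CC(C)(C)[C:7](=[O:8])[N-:3][N+:6]#[C:5]c1ccc(Br)cc1>>CC(C)(C)[c:7]1[o:8][c:5](-c2ccc(Br)cc2)[n:6][n:3]1`.

As drawn, from left to right, this step is a ring closure of an N-acyl nitrile imine to a 1,3,4-oxadiazole.

In the drawing, C5-O8 forms and closes a five-membered ring of C7, O8, C5, N6 and N3. C7-O8 drops to a single bond, N3-C7 rises to a double bond, and C5-N6 drops to a double bond. How high is the saddle point between the two ends? And how far does that number move with the kind of energy, the level of theory and the medium?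

Convention for these notes: energies are given in electronic energy at ωB97M-V/def2-TZVP//B3LYP-D3(BJ)/def2-SVP in the gas phase and a barrier is counted from the reactant at its lowest located minimum, unless something else is named. On that footing the step has a barrier that comes to 4.8 kcal/mol above the reactant at its lowest located minimum, in electronic energy at ωB97M-V/def2-TZVP//B3LYP-D3(BJ)/def2-SVP in the gas phase.

Now the kinds of energy, starting from that bare electronic value. The zero-point term comes in with a barrier that comes to 4.4 kcal/mol above the reactant at its lowest located minimum, in electronic energy with zero-point energy at ωB97M-V/def2-TZVP//B3LYP-D3(BJ)/def2-SVP in the gas phase. Enthalpy is next, with a barrier that comes to 3.8 kcal/mol above the reactant at its lowest located minimum, in enthalpy at ωB97M-V/def2-TZVP//B3LYP-D3(BJ)/def2-SVP in the gas phase. Moving on to free energy, the calculation has a barrier that comes to 5.3 kcal/mol above the reactant at its lowest located minimum, in free energy (harmonic, 1 atm) at ωB97M-V/def2-TZVP//B3LYP-D3(BJ)/def2-SVP in the gas phase. The low-mode treatment brings a barrier that comes to 5.1 kcal/mol above the reactant at its lowest located minimum, in free energy (low modes after Grimme, 1 atm) at ωB97M-V/def2-TZVP//B3LYP-D3(BJ)/def2-SVP in the gas phase.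

For a dissolved species, the standard state of a free energy is the reference concentration at which that free energy is quoted, in place of a reference pressure of the gas. With the molar reference, the harmonic treatment has a barrier that comes to 5.3 kcal/mol above the reactant at its lowest located minimum, in free energy (harmonic, 1 M) at ωB97M-V/def2-TZVP//B3LYP-D3(BJ)/def2-SVP in the gas phase. The low-mode version of it has a barrier that comes to 5.1 kcal/mol above the reactant at its lowest located minimum, in free energy (low modes after Grimme, 1 M) at ωB97M-V/def2-TZVP//B3LYP-D3(BJ)/def2-SVP in the gas phase.

Next, the same geometries at other levels: with the saddle point and the minima on both sides kept as optimised at B3LYP-D3(BJ)/def2-SVP, the barrier in electronic energy above the reactant at its lowest located minimum in the gas phase comes to 6.2 kcal/mol at B3LYP-D3(BJ)/def2-SVP, 6.7 kcal/mol at PBE0-D3(BJ)/def2-SVP, 6.7 kcal/mol at ωB97X-D/def2-SVP and 4.8 kcal/mol at ωB97M-V/def2-TZVP. Taking the levels singly, set against B3LYP-D3(BJ)/def2-SVP, PBE0-D3(BJ)/def2-SVP//B3LYP-D3(BJ)/def2-SVP moves the barrier, counted from the reactant at its lowest located minimum, by 0.5 kcal/mol: the two values count as about the same; both barriers are in electronic energy in the gas phase. Likewise, set against B3LYP-D3(BJ)/def2-SVP, ωB97X-D/def2-SVP//B3LYP-D3(BJ)/def2-SVP moves the barrier, counted from the reactant at its lowest located minimum, by 0.5 kcal/mol: the two values count as about the same; both barriers are in electronic energy in the gas phase.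

Solvent comes last, with two continuum models for each of two solvents. For the first solvent, going from the gas phase to a conductor-like polarizable continuum model of acetonitrile at B3LYP-D3(BJ)/def2-SVP, in electronic energy, raises the barrier, counted from the reactant at its lowest located minimum, by 1.5 kcal/mol. In its second model, going from the gas phase to the SMD (solvation model based on density) continuum model of acetonitrile at B3LYP-D3(BJ)/def2-SVP, in electronic energy, raises the barrier, counted from the reactant at its lowest located minimum, by 1.7 kcal/mol. Turning to the other solvent, going from the gas phase to a conductor-like polarizable continuum model of toluene at B3LYP-D3(BJ)/def2-SVP, in electronic energy, moves the barrier, counted from the reactant at its lowest located minimum, by 0.8 kcal/mol: the two values count as about the same. In its second model, going from the gas phase to the SMD (solvation model based on density) continuum model of toluene at B3LYP-D3(BJ)/def2-SVP, in electronic energy, raises the barrier, counted from the reactant at its lowest located minimum, by 1.4 kcal/mol.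

The path ends at the oxadiazole `CC(C)(C)c1nnc(-c2ccc(Br)cc2)o1`. The step has a reaction energy that comes to -33.1 kcal/mol between the minima at the two ends of the path, in electronic energy at B3LYP-D3(BJ)/def2-SVP in the gas phase. The step also has a reaction energy that comes to -42.9 kcal/mol between the minima at the two ends of the path, in electronic energy at ωB97M-V/def2-TZVP//B3LYP-D3(BJ)/def2-SVP in the gas phase.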